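The bonds to be made and broken can be read off `Fc1cc(F)cc([CH2:6][OH:8])c1.COC[C:7](C)=[O:3]>>Fc1cc(F)cc([CH:6]=[O:8])c1.COC[C@H:7](C)[OH:3]`: H6-C7 and H8-O3 form, while H6-C6 and O8-H8 break. The step drawn here, read from left to right, is an uncatalysed transfer of two hydrogens from an alcohol to a carbonyl group. The alcohol `[OH:8][CH2:6]c1cc(F)cc(F)c1` gives up H6 from C6 and H8 from O8, and the carbonyl compound `COC[C:7](C)=[O:3]` takes them up at C7 and O3, which leaves `[O:8]=[CH:6]c1cc(F)cc(F)c1` and `COC[C@H:7](C)[OH:3]`. C6-O8 rises to a double bond and C7-O3 drops to a single bond. The two fluorines on the ring and the methoxy group stand outside these bond changes as drawn.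

The saddle point and the minima on both sides were optimised at B3LYP-D3(BJ)/def2-SVP, and every other level named here is a single point on those geometries. What height does the barrier take at the geometry's own level? What do the other levels give on the same structures, and how far do their numbers stand from that height? And what reaction energy belongs to each level?

The setting, unless another is named: electronic energy, B3LYP-D3(BJ)/def2-SVP, the gas phase, with a barrier measured from the separated molecules. For the hydrogen transfer between these two molecules, the calculation finds a barrier that comes to 15.5 kcal/mol in electronic energy above the separated molecules at B3LYP-D3(BJ)/def2-SVP in the gas phase. The first of the single points has the dispersion term left off and shows a barrier that comes to 24.4 kcal/mol in electronic energy above the separated molecules at B3LYP/def2-SVP//B3LYP-D3(BJ)/def2-SVP in the gas phase. A different functional with its own basis set brings a barrier that comes to 24.2 kcal/mol in electronic energy above the separated molecules at M06-2X/6-311+G(d,p)//B3LYP-D3(BJ)/def2-SVP in the gas phase. Two further levels close the series, and the next of them yields a barrier that comes to 18.7 kcal/mol in electronic energy above the separated molecules at PBE0-D3(BJ)/def2-TZVP//B3LYP-D3(BJ)/def2-SVP in the gas phase. The step ends the series with a barrier that comes to 24.5 kcal/mol in electronic energy above the separated molecules at ωB97X-D/def2-TZVP//B3LYP-D3(BJ)/def2-SVP in the gas phase.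

Now the reaction energies, in the same order of levels. The two sides of the step are separated by a reaction energy that comes to -2.4 kcal/mol in electronic energy between the separate, relaxed molecules of the two sides at B3LYP-D3(BJ)/def2-SVP in the gas phase. Next comes a reaction energy that comes to -2.3 kcal/mol in electronic energy between the separate, relaxed molecules of the two sides at B3LYP/def2-SVP//B3LYP-D3(BJ)/def2-SVP in the gas phase. The third entry is a reaction energy that comes to -1.1 kcal/mol in electronic energy between the separate, relaxed molecules of the two sides at M06-2X/6-311+G(d,p)//B3LYP-D3(BJ)/def2-SVP in the gas phase. After it stands a reaction energy that comes to -1.2 kcal/mol in electronic energy between the separate, relaxed molecules of the two sides at PBE0-D3(BJ)/def2-TZVP//B3LYP-D3(BJ)/def2-SVP in the gas phase. The series closes with a reaction energy that comes to -0.8 kcal/mol in electronic energy between the separate, relaxed molecules of the two sides at ωB97X-D/def2-TZVP//B3LYP-D3(BJ)/def2-SVP in the gas phase.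

That leaves the distance between the barriers, level by level. For the dispersion term on its own, at B3LYP-D3(BJ)/def2-SVP, in electronic energy, the D3(BJ) dispersion term lowers the barrier, counted from the separated molecules, by 8.9 kcal/mol. Turning to the next level, with B3LYP-D3(BJ)/def2-SVP as the reference, M06-2X/6-311+G(d,p)//B3LYP-D3(BJ)/def2-SVP gives a barrier, counted from the separated molecules, that is 8.7 kcal/mol higher, in electronic energy in the gas phase. For the level after that, with B3LYP-D3(BJ)/def2-SVP as the reference, PBE0-D3(BJ)/def2-TZVP//B3LYP-D3(BJ)/def2-SVP gives a barrier, counted from the separated molecules, that is 3.2 kcal/mol higher, in electronic energy in the gas phase. And for the remaining level, with B3LYP-D3(BJ)/def2-SVP as the reference, ωB97X-D/def2-TZVP//B3LYP-D3(BJ)/def2-SVP gives a barrier, counted from the separated molecules, that is 9.0 kcal/mol higher, in electronic energy in the gas phase.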